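Which bonds change in the step `c1coc([C:2]([C:7]2=[C:3]([CH3:4])CCC2)=[O:1])c1>>c1coc(/[C:2](=[C:7]2\CCC[C:3]2=[CH2:4])[OH:1])c1`, and how far apart do two calculations place its barrier? In the reactant `[CH3:4][C:3]1=[C:7]([C:2](=[O:1])c2ccco2)CCC1`, three methylene groups and the double bond between C3 and C7 make up a five-membered carbocycle. C3 bears the methyl carbon C4, and C7 bears the carbonyl carbon C2, which also carries O1 and a furan ring attached at the carbon next to the furan oxygen. As drawn, from left to right, this step is a [1,5] sigmatropic shift of hydrogen from a methyl group, cis to the carbonyl group, to the oxygen of an enone or enal, giving a dienol. The migrating hydrogen H4 is one of the three hydrogens on C4, and its new partner O1 is the carbonyl oxygen on C2. The H4-C4 bond breaks and the H4-O1 bond forms. C4-C3 rises to a double bond, C3-C7 drops to a single bond, C7-C2 rises to a double bond and C2-O1 drops to a single bond. In the product `[CH2:4]=[C:3]1CCC/[C:7]1=[C:2](/[OH:1])c1ccco1`, C3 and C7 each carry an exocyclic double bond, C4 is a methylene end, and C2 bears a hydroxyl group holding H4. Both barriers are electronic energies in the gas phase, counted from the reactant at its lowest located minimum, on geometries from B3LYP-D3(BJ)/def2-SVP. The barrier of this step: 31.1 kcal/mol at M06-2X/def2-TZVP; 31.9 kcal/mol at ωB97M-V/def2-TZVP; the move, +0.8 kcal/mol. The median move among 225 steps of its class computed alike is +0.5 kcal/mol; eight of ten are found in the span from +0.2 kcal/mol to +0.8 kcal/mol: this step lies at the upper edge of that span. What carries over to a next step computed alike is the barrier at M06-2X/def2-TZVP plus the class's median, with an allowance of 0.3 kcal/mol, as an estimate of the barrier at ωB97M-V/def2-TZVP: no fewer than eight of ten counted steps lay within the allowance. With no median added, this step's two barriers, 31.1 kcal/mol and 31.9 kcal/mol, are 0.8 kcal/mol apart; adding the median gives 31.6 kcal/mol and leaves 0.3 kcal/mol: within the allowance. The 225 steps counted include this step.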